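Start with the ring as drawn in `C[c:4]1o[cH:7][c:6](N)[c:9]1N`. It has five members: one oxygen and four carbons. C4 sits next to the oxygen and carries the methyl group. C7 is the other carbon next to the oxygen, and it carries only a hydrogen. C9 and C6, the two carbons away from the oxygen, each hold an amino group, and they are joined to each other.

The product is `C[C:4]12O[CH:7]1[C:6](N)=[C:9]2N`. Here C4-C7 forms, a new bond straight across the ring between the two carbons that flank the oxygen. That closes a three-membered ring of C4, C7 and the oxygen, fused to a four-membered ring of C4, C9, C6 and C7. In the drawing the double bond now lies between the two carbons that bear the amino groups. The methyl group ends up on a ring-fusion carbon, and the hydrogen of C7 on the other.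

Nothing leaves and nothing adds; the whole step is `C[c:4]1o[cH:7][c:6](N)[c:9]1N>>C[C:4]12O[CH:7]1[C:6](N)=[C:9]2N`. The saddle point and the two minima beside it were optimised at B3LYP-D3(BJ)/def2-SVP, and every other level is a single point on those structures.

What does a chemist want to know before taking such a number from a paper? How high is the barrier for tying C4 to C7? How much energy does the bicyclic product hold against the starting ring? And by how much does each answer depend on the level that is named with it?

A word on bookkeeping comes before any energy: barriers are counted from the minimum at the reactant end of the path; unless something else is named they are given in electronic energy, in the gas phase, at B3LYP-D3(BJ)/def2-SVP.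

For the climb itself, with the saddle point and the minima on both sides kept as optimised at B3LYP-D3(BJ)/def2-SVP, the barrier in electronic energy above the minimum at the reactant end of the path in the gas phase comes to 93.2 kcal/mol at B3LYP-D3(BJ)/def2-SVP, 92.7 kcal/mol at B3LYP/def2-SVP and 90.6 kcal/mol at ωB97M-V/def2-TZVP.

Two of these levels differ only in the dispersion term, and at B3LYP-D3(BJ)/def2-SVP, in electronic energy, the D3(BJ) dispersion term moves the barrier, counted from the minimum at the reactant end of the path, by 0.5 kcal/mol, which counts as about the same.

As for the remaining level, set against B3LYP-D3(BJ)/def2-SVP, ωB97M-V/def2-TZVP//B3LYP-D3(BJ)/def2-SVP lowers the barrier, counted from the minimum at the reactant end of the path, by 2.6 kcal/mol, both in electronic energy in the gas phase.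

Now the product side, taken in the same sequence of levels. At the geometry's own level the calculation finds a reaction energy in electronic energy between the minima at the two ends of the path at B3LYP-D3(BJ)/def2-SVP in the gas phase that comes to 61.7 kcal/mol.

With the dispersion term left out, the result is a reaction energy in electronic energy between the minima at the two ends of the path at B3LYP/def2-SVP//B3LYP-D3(BJ)/def2-SVP in the gas phase that comes to 60.8 kcal/mol.

The single points at the last level give a reaction energy in electronic energy between the minima at the two ends of the path at ωB97M-V/def2-TZVP//B3LYP-D3(BJ)/def2-SVP in the gas phase that comes to 55.6 kcal/mol.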